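At the reactant end of the path, before any bond has started to change, two ketenes are still two separate molecules. The reaction as drawn is `O=[C:2]=[CH2:9].FC(F)(F)C=[C:5]=[O:3]>>O=[C:2]1[CH2:9]/[C:5](=C/C(F)(F)F)[O:3]1`.

As drawn, from left to right, this step is a [2+2] cycloaddition of two ketenes to a 4-alkylidene beta-lactone (the diketene type).

The parent ketene, `O=[C:2]=[CH2:9]`, is a chain of three heavy atoms: a methylene end, C9, bearing two hydrogens; the central carbon, C2; and an oxygen that carries no label. The second ketene, `FC(F)(F)C=[C:5]=[O:3]`, has the same kind of chain, with C5 as its central carbon and O3 as its oxygen. Its terminal carbon carries no label and bears one hydrogen and the trifluoromethyl group. The product is `O=[C:2]1[CH2:9]/[C:5](=C/C(F)(F)F)[O:3]1`. Reading the labels across the arrow, C9 and C2 come from one molecule, and C5 and O3 from the other. In the product these four atoms make up a four-membered ring, running from C2 to C9, on to C5, on to O3 and back to C2.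

Two bonds form, and each joins one ketene to the other. C9-C5 forms between the methylene end of the parent ketene and the central carbon of the substituted one. C2-O3 forms between the central carbon of the parent ketene and the oxygen of the substituted one, and this new bond closes the ring. No bond breaks as drawn, and every atom of both ketenes is present in the product. Each ketene gives up one of its two cumulated double bonds: C9-C2 drops to a single bond, and C5-O3 drops to a single bond.

The oxygen without a label stays doubly bonded to C2, which is a carbonyl carbon in the product and is attached in the ring to C9 and O3. The carbon-carbon double bond at C5 also stays, now outside the ring, and leads to the carbon with the trifluoromethyl group. C9 ends as a ring methylene group with its two hydrogens. C5 bears no hydrogen on either side of the arrow. The trifluoromethyl group is the one substituent other than hydrogen in either ketene; it stands on the neighbour of C5 and on no atom of the ring.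

How far a bond has come means the share that it has made of its change in Wiberg bond order between the path's two ends; energies are electronic, at B3LYP-D3(BJ)/def2-SVP, in the gas phase, counted from the complex of the two partners. 20.8 kcal/mol up to the saddle point, -23.2 kcal/mol from end to end of the path. The saddle point in numbers: C9-C5 1.66 Å (bond order 0.71) and C2-O3 2.37 Å (bond order 0.14). On the mean the two forming bonds have come 43% of their way at the saddle point; the 251 steps of its class computed alike show a median of 33%, eight of ten between 26% and 44%: this step lies at the upper edge of that span, within a point of its end. Of these steps the half with a reaction energy of -30.8 kcal/mol or under has its saddle points at a median of 28%, the other half at 39%: in this class the bonds have come less far at the saddle points of the more downhill steps; this step is of the less downhill half. Over 87 classes computed alike the classes' saddle points lie at a median of 27% in the most downhill third of the classes, by their median reaction energies (-107.9 kcal/mol to -31.5 kcal/mol), of 39% in the middle third and of 51% in the third at the uphill end (-9.5 kcal/mol to +39.7 kcal/mol); this step's class, at -30.8 kcal/mol, stands in the middle third; for related steps textbooks know this direction, the more downhill the earlier the saddle point, as the Hammond postulate. Of every 100 steps of this step's class 97 have the bond in C9-C5's place further along at the saddle point, 0 the one in C2-O3's place, and in 3 the two are level or no call can be made; in this step C9-C5 is the further along. Within 11 points of the median of this step's class: there lie eight of ten or more of its steps, and so much a next step of the class has to allow for; less far the more downhill that next step is.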